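The question is how high the barrier of the step `[H]/[N:1]=[C:3](/C)N.C[NH:4][NH:7]C>>C/[N:4]=[N:7]\C.C[CH:3](N)[NH2:1]` stands, how long the changing bonds to hydrogen are at the saddle point, and where on the path that saddle point lies.

The forecaster could see the structures, the bonds that change, the level and the medium; it could see no number of the calculation. Partner A is `C[NH:4][NH:7]C`, which bears H4, N4, N7 and H7, and partner B is `[H]/[N:1]=[C:3](/C)N`, which bears N1 and C3. In partner A, N4 and N7 are joined by a single bond, and each nitrogen carries a methyl group and one hydrogen: H4 on N4 and H7 on N7. In partner B, C3 carries a methyl group and an amino group and is joined to N1 by a double bond. The drawn products settle what has to happen. C3-H4 and N1-H7 form, while H4-N4 and H7-N7 break. N4-N7 rises to a double bond and C3-N1 drops to a single bond. The reacting atoms form a ring of six atoms: C3, H4, N4, N7, H7 and N1.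

The forecaster reasoned that partner B would be a poor hydrogen acceptor because its double bond was delocalised over the amino group. The forecaster reasoned that reduction would surrender that stabilisation. The forecaster argued that, within partner A, the step would break two nitrogen-hydrogen bonds and gain only a nitrogen-nitrogen pi bond in return. The forecaster concluded that this trade should set the height of the barrier, and it guessed a figure for that height. The forecaster expected the hydrogen moving between two nitrogens to sit near the midpoint of its path, with N1-H7 stretched past a normal bond. It expected the hydrogen moving to carbon to trail because carbon should be a weaker partner for a bridging hydrogen. It expected H4-N4 to be stretched somewhat as a result. The forecaster judged bond-making and bond-breaking to be roughly balanced, and it expected a transition state near the middle of the path.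

Now the calculation. For the energies, barriers are counted from the complex of the two partners; unless something else is named they are given in electronic energy, in the gas phase, at B3LYP-D3(BJ)/def2-SVP. The overall balance of the step comes to a reaction energy of 18.9 kcal/mol in electronic energy between the minima at the two ends of the path at B3LYP-D3(BJ)/def2-SVP in the gas phase. The motion across the barrier carries a single imaginary frequency of 834i cm-1, and the path has a single stage.

One estimate of the climb is a barrier in electronic energy above the complex of the two partners at M06-2X/def2-TZVP//B3LYP-D3(BJ)/def2-SVP in the gas phase that comes to 59.4 kcal/mol. A second estimate is a barrier in electronic energy above the complex of the two partners at ωB97M-V/def2-TZVP//B3LYP-D3(BJ)/def2-SVP in the gas phase that comes to 61.0 kcal/mol. The third is a barrier in electronic energy above the complex of the two partners at B3LYP-D3(BJ)/def2-SVP in the gas phase that comes to 50.2 kcal/mol. The blind forecast of 33.0 kcal/mol for the barrier in electronic energy above the complex of the two partners at B3LYP-D3(BJ)/def2-SVP in the gas phase came out 17.2 kcal/mol too low.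

The geometry comes next, starting with the hydrogen that travels between the two nitrogens. The optimised structure has N1-H7 measuring 1.10 Å at the transition state, set against N1-H7 measuring 1.02 Å at the product end of the path. The blind forecast of 1.28 Å for N1-H7 at the transition state came out 0.18 Å too long. On the hydrogen that travels to carbon, the structure shows H4-N4 measuring 1.17 Å, set against H4-N4 measuring 1.03 Å at the reactant end of the path. The blind forecast of 1.32 Å for H4-N4 at the transition state came out 0.15 Å too long. The remaining two distances in the ring are C3-H4 measuring 1.50 Å and H7-N7 measuring 1.56 Å.

What remains is the position of the saddle point on the path. By bond order is meant the Wiberg bond order in the IAO basis, by charge the IAO charge. On the charges, partner A has given up 0.11 e of charge at the transition state, and partner B has taken up 0.11 e of charge at the transition state. The two new bonds to hydrogen stand at C3-H4 with a bond order of 0.29 at the transition state and N1-H7 with a bond order of 0.69. The two old ones stand at H4-N4 with a bond order of 0.61 and H7-N7 with a bond order of 0.23. The heavy-atom pairs have N4-N7 with a bond order of 1.31 and C3-N1 with a bond order of 1.20. In terms of progress, C3-H4 has covered 32% of the way to its product bond order, and N1-H7 has covered 76% of the way to its product bond order. Likewise, H4-N4 has covered 32% of the way to its product bond order, and H7-N7 has covered 77% of the way to its product bond order. On average the four forming and breaking bonds stand at 54% of their change in bond order, with a synchronicity of 0.73 at the transition state. The blind forecast that the transition state would be central holds: this is a central transition state.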